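`O=C1C=CC(=O)[CH:8]=[C:3]1Br.FC(F)(F)[C:9](=[O:10])[O:1][OH:2]`

Two bonds have to be made to one oxygen, C3-O2 forms and C8-O2 forms, and the peracid has to let that oxygen go: O2-O1 breaks. The hydrogen on the departing oxygen has to find a new home as well, so O2-H2 breaks and H2-O10 forms. That is the whole job in `O=C1C=CC(=O)[CH:8]=[C:3]1Br.FC(F)(F)[C:9](=[O:10])[O:1][OH:2]>>O=C1C=CC(=O)[C@@H:8]2[C@@:3]1(Br)[O:2]2.FC(F)(F)[C:9]([OH:10])=[O:1]`.

Reading the structures, the bromoquinone `O=C1C=CC(=O)[C:3](Br)=[CH:8]1` offers the ring double bond that carries the bromine on C3 and a hydrogen on C8. The peracid `[O:10]=[C:9]([O:1][OH:2])C(F)(F)F` carries the hydroxyl oxygen O2 at its end, with the carbonyl oxygen O10 on C9, next to the trifluoromethyl group. In the products, O2 bridges C3 and C8 as a three-membered ring in `O=C1C=CC(=O)[C@:3]2(Br)[O:2][C@H:8]12`, and C3-C8 drops to a single bond. The leftover is the acid `[O:1]=[C:9]([OH:10])C(F)(F)F`, in which H2 sits on what was the carbonyl oxygen. On that side O1-C9 rises to a double bond and C9-O10 drops to a single bond, so the two oxygens on C9 swap their roles.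

All stationary points of this step were optimised at B3LYP-D3(BJ)/def2-SVP in the gas phase; any other level named below is a single point on those structures. What does a chemist want to know from this? How high is the hill between the two starting molecules and the saddle point? And how much does the answer depend on the level that is asked? A word on conventions comes before any number: energies are given in electronic energy at B3LYP-D3(BJ)/def2-SVP in the gas phase, unless something else is named, and a barrier is counted from the separated molecules.

For the height of the hill, with the saddle point and the minima on both sides kept as optimised at B3LYP-D3(BJ)/def2-SVP, the barrier in electronic energy above the separated molecules in the gas phase comes to 13.5 kcal/mol at B3LYP-D3(BJ)/def2-SVP, 17.9 kcal/mol at B3LYP/6-31G(d) and 30.9 kcal/mol at M06-2X/def2-TZVP.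

The reaction energies come next. The geometry's own level gives a reaction energy of -43.3 kcal/mol in electronic energy between the separate, relaxed molecules of the two sides at B3LYP-D3(BJ)/def2-SVP in the gas phase. The first single point yields a reaction energy of -41.3 kcal/mol in electronic energy between the separate, relaxed molecules of the two sides at B3LYP/6-31G(d)//B3LYP-D3(BJ)/def2-SVP in the gas phase. The second one returns a reaction energy of -49.2 kcal/mol in electronic energy between the separate, relaxed molecules of the two sides at M06-2X/def2-TZVP//B3LYP-D3(BJ)/def2-SVP in the gas phase.

Now the differences in the barrier, each taken against the geometry's own level and in the same order of levels. For the first of the two single points, going from B3LYP-D3(BJ)/def2-SVP to B3LYP/6-31G(d)//B3LYP-D3(BJ)/def2-SVP, in electronic energy in the gas phase, raises the barrier, counted from the separated molecules, by 4.4 kcal/mol. For the second, going from B3LYP-D3(BJ)/def2-SVP to M06-2X/def2-TZVP//B3LYP-D3(BJ)/def2-SVP, in electronic energy in the gas phase, raises the barrier, counted from the separated molecules, by 17.4 kcal/mol. Outside that comparison, ωB97M-V/def2-TZVP, which benchmarks usually find more accurate, gives this step a barrier of 26.5 kcal/mol on the same geometries. ωB97M-V/def2-TZVP also gives this step a reaction energy of -46.8 kcal/mol, though there it is not clearly the better level.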